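In `c1cncc(C[C:7]#[CH:6])c1.C[S:5][OH:1]>>C[S@:5]([C:7](Cc1cccnc1)=[CH2:6])=[O:1]`, two bonds have to form, C6-H1 and C7-S5, and one has to break, O1-H1. As drawn, from left to right, this step is a syn addition of a sulfenic acid to an alkyne over five centres, giving the vinyl sulfoxide. The hydrogen H1 leaves O1 of the sulfenic acid and ends on the terminal alkyne carbon C6, while the sulfur S5 attaches to the inner alkyne carbon C7, which carries the methylene link to the pyridine ring. How high does the saddle point between these structures stand? Which kind of energy is quoted, and from which zero is the climb counted? How far does the number move when either choice changes?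

The level is ωB97M-V/def2-TZVP//B3LYP-D3(BJ)/def2-SVP in the gas phase, the energies are given in electronic energy and a barrier is counted from the separated molecules, unless something else is named. The saddle point of this step then stands at a 10.7 kcal/mol barrier above the separated molecules, in electronic energy at ωB97M-V/def2-TZVP//B3LYP-D3(BJ)/def2-SVP in the gas phase. Bare electronic energy opens a series of kinds of energy. Zero-point energy is the vibrational energy that a molecule keeps even in its lowest vibrational state. Including this term gives a 9.6 kcal/mol barrier above the separated molecules, in electronic energy with zero-point energy at ωB97M-V/def2-TZVP//B3LYP-D3(BJ)/def2-SVP in the gas phase. The enthalpy entry in the series is an 8.8 kcal/mol barrier above the separated molecules, in enthalpy at ωB97M-V/def2-TZVP//B3LYP-D3(BJ)/def2-SVP in the gas phase. Free energy comes next, and here both the treatment of low modes and the standard state enter. The harmonic treatment yields a 23.4 kcal/mol barrier above the separated molecules, in free energy (harmonic, 1 atm) at ωB97M-V/def2-TZVP//B3LYP-D3(BJ)/def2-SVP in the gas phase and, for the other standard state, a 21.5 kcal/mol barrier above the separated molecules, in free energy (harmonic, 1 M) at ωB97M-V/def2-TZVP//B3LYP-D3(BJ)/def2-SVP in the gas phase. The treatment of low modes after Grimme yields a 23.5 kcal/mol barrier above the separated molecules, in free energy (low modes after Grimme, 1 atm) at ωB97M-V/def2-TZVP//B3LYP-D3(BJ)/def2-SVP in the gas phase and, again for the other standard state, a 21.6 kcal/mol barrier above the separated molecules, in free energy (low modes after Grimme, 1 M) at ωB97M-V/def2-TZVP//B3LYP-D3(BJ)/def2-SVP in the gas phase.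

The zero is the remaining question. Counted from the complex of the two partners the barrier in electronic energy at B3LYP-D3(BJ)/def2-SVP in the gas phase is 11.1 kcal/mol higher than counted from the separated molecules. One caution: in a basis of this size each partner borrows the other's basis functions once the two are close, which lowers the complex and the transition state by a few kcal/mol against the separated molecules (basis-set superposition). From the complex, the saddle point stands at a 19.1 kcal/mol barrier above the complex of the two partners, in electronic energy at ωB97M-V/def2-TZVP//B3LYP-D3(BJ)/def2-SVP in the gas phase. The companion entries from this zero are a 16.8 kcal/mol barrier above the complex of the two partners, in electronic energy with zero-point energy at ωB97M-V/def2-TZVP//B3LYP-D3(BJ)/def2-SVP in the gas phase and a 15.7 kcal/mol barrier above the complex of the two partners, in enthalpy at ωB97M-V/def2-TZVP//B3LYP-D3(BJ)/def2-SVP in the gas phase. For free energy, the harmonic treatment yields a 19.4 kcal/mol barrier above the complex of the two partners, in free energy (harmonic, 1 atm) at ωB97M-V/def2-TZVP//B3LYP-D3(BJ)/def2-SVP in the gas phase and a 19.4 kcal/mol barrier above the complex of the two partners, in free energy (harmonic, 1 M) at ωB97M-V/def2-TZVP//B3LYP-D3(BJ)/def2-SVP in the gas phase. The treatment of low modes after Grimme yields an 18.5 kcal/mol barrier above the complex of the two partners, in free energy (low modes after Grimme, 1 atm) at ωB97M-V/def2-TZVP//B3LYP-D3(BJ)/def2-SVP in the gas phase and an 18.5 kcal/mol barrier above the complex of the two partners, in free energy (low modes after Grimme, 1 M) at ωB97M-V/def2-TZVP//B3LYP-D3(BJ)/def2-SVP in the gas phase.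

The path ends at the vinyl sulfoxide `C=C(Cc1cccnc1)[S@@](C)=O`. The step shows a reaction energy that comes to -23.3 kcal/mol between the minima at the two ends of the path, in electronic energy at ωB97M-V/def2-TZVP//B3LYP-D3(BJ)/def2-SVP in the gas phase. The path shows a reaction energy that comes to -16.6 kcal/mol between the minima at the two ends of the path, in electronic energy at B3LYP-D3(BJ)/def2-SVP in the gas phase.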